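The bond changes come first in this step, `[CuH:1]<-1(<-[CH2:3]=[CH:4]1CN(C)C([C@]1(C[C@H]1CN)c1ccsc1)=O)(<-[P](C)(C)C)<-[P](C)(C)C>>[Cu:1](<-[P](C)(C)C)([CH2:3][CH2:4]CN(C(=O)[C@@]1([C@@H](C1)CN)c1cscc1)C)<-[P](C)(C)C`: as drawn, C4-H1 forms, and Cu1-H1 and Cu1-C4 break. What happens here is the shift of a hydride from copper to the inner carbon of a bound alkene. An arrow in the drawing marks a ligand atom that lends electrons to the metal, and neighbouring carbons with arrows are held side-on as one unit. At the start Cu1 bears two trimethylphosphine ligands, and the metal also holds H1 as a hydride and the alkene C3-C4 side-on. C3 is the end carbon of that alkene, a methylene group, while C4 is the inner carbon and carries the rest of the substrate. That remainder is a chain holding a tertiary amide with a methyl group on its nitrogen, and the carbonyl carbon of the amide sits on a cyclopropane ring. This ring bears a thiophene ring and an aminomethyl group, and its atoms stay outside the bond changes of the step. The neural network potential OrbMol v2 provided both energies and geometries; the potential was trained to reproduce ωB97M-V/def2-TZVPD, and a small network, taught at that level on copper hydride insertions that leave copper on the inner carbon and on like steps at other metals, but on none that leave copper on the end carbon, corrected both geometries and energies. The drawing leaves several matters open. Which carbon of the alkene receives the hydrogen, and did the calculation make that choice? The drawing fixed the direction of addition, the calculation did not find it, and the direction that puts Cu1 on C4 is not covered here. Does the hydride meet some other group of the substrate before it meets the alkene? Whether the hydride would take another group of the molecule first was not examined. Which spin state holds along the path? The complex was taken as a singlet throughout. The shape along the path comes next, beginning with the atoms around the metal. Cu1-H1 is 1.60 Å in the starting form and 1.62 Å at the top of the barrier, and Cu1-C4 is 2.20 Å in the starting form and 2.12 Å at the top of the barrier. C4-C3 is 1.36 Å in the starting form and 1.41 Å at the top of the barrier. At the top of the barrier C4-H1 is 1.67 Å. In the final form Cu1 is bonded to C3, the end carbon of an alkyl chain, and C4 has become a methylene group of that chain, with the phosphorus ligands still on the metal. No bond lengths are quoted for the end, as too few were checked. Barriers count from the starting form, in gas-phase electronic energy. The path from this zero to the final form passes over a 9.7 kcal/mol barrier. The barrier comes from one starting conformer. The energy profile also holds a return barrier of 27.3 kcal/mol, and the end lies 17.6 kcal/mol below the start. Zero-point energy is missing from the electronic energies, and a hydrogen moves in this step.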